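In `O=[N+]([O-])/[CH:3]=[CH:8]/[CH:1]=[CH2:6].CCC(=O)/[CH:5]=[CH:4]/C>>CCC(=O)[C@H:5]1[C@H:3]([N+](=O)[O-])[CH:8]=[CH:1][CH2:6][C@@H:4]1C` the bonds to be made are C6-C4 and C3-C5, and both close the new ring. No bond breaks outright. C6-C1, C8-C3 and C4-C5 each drop to a single bond, while C1-C8 rises to a double bond.

The step drawn here, read from left to right, is a Diels-Alder reaction.

Partner A is `[CH2:6]=[CH:1]/[CH:8]=[CH:3]/[N+](=O)[O-]`, which bears C1, C3, C6 and C8, and partner B is `C/[CH:4]=[CH:5]/C(=O)CC`, which bears C4 and C5. The nitro group stands on C3, the propanoyl group on C5 and a methyl group on C4, whereas C6 is a methylene end with no substituent.

Which partner hands electrons to the other when the two meet? Looking at the frontier orbitals, the gap from the HOMO of partner B to the LUMO of partner A at B3LYP-D3(BJ)/def2-SVP, 3.8 eV, is smaller than the gap from the HOMO of partner A to the LUMO of partner B at B3LYP-D3(BJ)/def2-SVP, 6.2 eV. Charges give a second view, and here the bond orders are of Wiberg's kind, in the IAO basis and the charges are IAO charges, at B3LYP-D3(BJ)/def2-SVP. Counting charge partner by partner, partner B has given up 0.03 e of charge at the transition state, and partner A has taken up 0.03 e of charge at the transition state.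

How long are the new bonds at the saddle point? The optimised structure has 2.09 Å for C6-C4 and 2.42 Å for C3-C5 at the transition state. The reacting atoms there form a ring of six atoms, in the exo shape with the propanoyl group as reference. The structure carries a single imaginary frequency of 434i cm-1, and in that motion C6-C4 makes up 67% of the stretching of the two forming bonds in the imaginary mode.

Which of the two new bonds has come further? At the transition state, C3-C5 is less advanced than C6-C4. In terms of bond order, the bond order of C6-C4 at the transition state, 0.44, is larger than that of C3-C5, 0.27. Set against the product, C6-C4 has covered 44% of the way to its product bond order at the transition state, and C3-C5 has covered 27% of the way to its product bond order. The product itself has a C6-C4 distance of 1.55 Å at the product end of the path and a C3-C5 distance of 1.54 Å.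

And the bonds already present, whose order has to change? Inside partner A the saddle point holds a C1-C8 bond order of 1.40 at the transition state, beside a C6-C1 bond order of 1.43 and a C8-C3 bond order of 1.47. Inside partner B there is a C4-C5 bond order of 1.42.

Where between reactant and product does the whole structure lie? On average the two forming bonds stand at 36% of their change in bond order, and the saddle point is early.

Does anything stand between the saddle point and the ring? The path has a single stage.

How high is the climb, and where does the step end? For all energies here, unless something else is named, barriers are counted from the separated molecules and given in electronic energy with zero-point energy, in the gas phase, at PBE0-D3(BJ)/def2-TZVP//B3LYP-D3(BJ)/def2-SVP. The calculation gives a 12.9 kcal/mol barrier at PBE0-D3(BJ)/def2-TZVP//B3LYP-D3(BJ)/def2-SVP in the gas phase, in electronic energy with zero-point energy, above the separated molecules. The step ends with a -41.8 kcal/mol reaction energy at PBE0-D3(BJ)/def2-TZVP//B3LYP-D3(BJ)/def2-SVP in the gas phase, in electronic energy with zero-point energy, between the separate, relaxed molecules of the two sides.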